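`c1ccc([C:8]#[N+:7][S-:2])cc1.FC(F)(F)OC[C:5]#[CH:9]>>FC(F)(F)OC[c:5]1[s:2][n:7][c:8](-c2ccccc2)[cH:9]1`

`c1ccc([C:8]#[N+:7][S-:2])cc1.CC(=O)OCC[C:5]#[CH:9]>>CC(=O)OCC[c:5]1[s:2][n:7][c:8](-c2ccccc2)[cH:9]1`

The two reactions drawn here belong to one class: read from left to right, each is a 1,3-dipolar cycloaddition of a nitrile sulfide to an alkyne.

The single change between the two reactions is the group carried by the methylene carbon of the alkyne: the trifluoromethoxy member has a trifluoromethoxy group there, and the acetoxymethyl member has an acetoxymethyl group. The trifluoromethoxy group is an oxygen bonded to a carbon with three fluorines. The acetoxymethyl group is a second methylene carrying the oxygen of an acetate ester.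

The rest of the drawing is shared. The nitrile sulfide is the same molecule in both members: a phenyl ring on C8, a triple bond from C8 to N7, and S2 on N7, with a positive charge drawn on N7 and a negative charge on S2. Each alkyne is terminal: C9 carries the hydrogen and C5 carries the methylene.

In both members, two bonds form: C8-C9 and S2-C5. No bond breaks outright. C8-N7 and C9-C5, both drawn as triple bonds in the reactants, end up as bonds of the new ring.

The changed group sits on neither of the alkyne's reacting carbons. One methylene carbon stands between it and C5, and it stays there untouched throughout.

Each product is an isothiazole, a five-membered ring of sulfur, nitrogen and three carbons. The phenyl ring stays on C8, C9 keeps its hydrogen, and C5 carries the side chain.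

The kind of energy and the level stay the same throughout: electronic energy, at B3LYP-D3(BJ)/def2-SVP; which barrier is the lower is said only for gaps over 1.0 kcal/mol; the two barriers have the same kind of zero: the separated molecules; the energies in both media rest on the geometries optimised in the gas phase.

In the gas phase the calculation gives 4.3 kcal/mol for the trifluoromethoxy member and 5.4 kcal/mol for the acetoxymethyl member: the two lie 1.1 kcal/mol apart, and the trifluoromethoxy member has the lower barrier.

The trifluoromethoxy member comes to a barrier of 7.2 kcal/mol in a conductor-like polarizable continuum model of acetonitrile, the acetoxymethyl member to one of 9.3 kcal/mol: the two lie 2.1 kcal/mol apart, and the trifluoromethoxy member has the lower barrier.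

Going from the gas phase to the conductor-like model of acetonitrile, the barrier of the trifluoromethoxy member moves by +2.9 kcal/mol, that of the acetoxymethyl member by +3.9 kcal/mol; taken as the acetoxymethyl member's barrier less the trifluoromethoxy member's, the gap is +1.1 kcal/mol in the gas phase and +2.1 kcal/mol in the conductor-like model of acetonitrile, a move of 1.0 kcal/mol.

With 343 pairs of 273 reactions of this class counted, a gap moves by 0.2 kcal/mol in the median where a barrier moves by 2.4 kcal/mol (sizes alone), and by 0.6 kcal/mol or less in eight pairs of ten; of the 116 pairs whose gap is called in the gas phase, the order in the conductor-like model of acetonitrile is the same in 87, the reverse in none and too close to call in 29; the count takes in this pair too.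

If a further pair of this class is in question, the gap in the conductor-like model of acetonitrile is estimated as the gap in the gas phase, plus or minus 0.6 kcal/mol in eight cases of ten; the barriers themselves move at least twice as far: 2.4 kcal/mol in the median against 0.2 kcal/mol; these numbers are on the change of medium alone, not on how true the continuum model is.

Here the gap moves by 1.0 kcal/mol, which is beyond the allowance of 0.6 kcal/mol; the pair's order holds: the trifluoromethoxy member has the lower barrier in the gas phase and in the conductor-like model of acetonitrile.

How often such an estimate holds was counted on some computed cases of the class; for further cases it may hold less often.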